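`CC[C:7]#[N+:2][CH2-:1].Clc1cccc([C:3]#[N:9])c1`

Take nothing on trust and begin with what is drawn. In one partner, C7 carries an ethyl group and is joined by a triple bond to N2, the atom with the formal plus charge. N2 is joined to C1, a methylene end with the formal minus charge. In the other partner, C3 sits directly on a benzene ring that has a chlorine atom in the meta position, and N9 is the end of the cyano group, bonded to C3 alone.

The change as drawn is `CC[C:7]#[N+:2][CH2-:1].Clc1cccc([C:3]#[N:9])c1>>CC[C:7]1=[N:2][CH2:1][N:9]=[C:3]1c1cccc(Cl)c1`.

The step drawn here, read from left to right, is a 1,3-dipolar cycloaddition of a nitrile ylide to a nitrile.

Two bonds form: C7-C3 and C1-N9. C3 and N9 are joined by a triple bond on the left of the arrow and by a double bond on the right, and so are C7 and N2. The ring in the product has five members. The ethyl group and the chlorinated benzene ring take part in no drawn bond change, and they end up on neighbouring ring carbons, C7 and C3.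

That is all a drawing can vouch for. What it leaves open has to come from the calculation, and the terms of any number need stating at the outset: barriers are counted from the complex of the two partners; unless something else is named they are given in electronic energy, in the gas phase, at B3LYP-D3(BJ)/def2-SVP. As for the bonds, the bond orders are of Wiberg's kind, in the IAO basis and the charges are IAO charges.

How far apart do C7 and C3 stand, and C1 and N9, at a point on the climb? 23% into the stretch of the path in which the bonds change, the electronic energy at B3LYP-D3(BJ)/def2-SVP in the gas phase stands at 10.3 kcal/mol above the complex of the two partners; C7-C3 is 2.42 Å long (bond order 0.15), C1-N9 is 2.62 Å long (0.10).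

How high is the top of that climb? In the calculation the climb comes out as a barrier of 11.7 kcal/mol in electronic energy above the complex of the two partners at B3LYP-D3(BJ)/def2-SVP in the gas phase. Beside it stands a barrier of 11.8 kcal/mol in electronic energy above the complex of the two partners at ωB97M-V/def2-TZVP//B3LYP-D3(BJ)/def2-SVP in the gas phase.

Where on the path does that top lie? The transition state lies at 39% of the stretch of the path in which the bonds change.

A place on the path is one measure, so a sceptic asks for another: how far have the forming bonds C7-C3 and C1-N9 come there, counted by bond order? The two forming bonds have made 23% of their change in bond order at the transition state, on average: by that measure (under 40% early, over 60% late) it is early; where it lies on the way, in per cent of the stretch, is another measure. The path has a single stage.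

Past the transition state, how long are C7-C3 and C1-N9? 74% into the stretch of the path in which the bonds change, the electronic energy at B3LYP-D3(BJ)/def2-SVP in the gas phase stands at 9.5 kcal/mol below the complex of the two partners; C7-C3 is 1.82 Å long (bond order 0.76), C1-N9 is 1.94 Å long (0.71). The point at 74% of that stretch is not the path's end: its energy stands 45.9 kcal/mol above the minimum at the product end of the path. The calculation gives a reaction energy of -55.4 kcal/mol in electronic energy between the minima at the two ends of the path at B3LYP-D3(BJ)/def2-SVP in the gas phase.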